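A: On seeing `c12ccccc2C(=O)C(c2ccccc2)(CC[N:4](C)CC(O)=O)C1=O.[CH3:3][Cl:1]>>[CH3:3][N+:4](CCC1(C(c2ccccc2C1=O)=O)c1ccccc1)(CC(=O)O)C.[Cl-:1]` the forecaster reasoned that N4 would attack C3 from the back and chloride would leave along the same line.

B: The step is a halide displacement at carbon by a tertiary amine. What did the forecaster make of the change in charge?

A: It reasoned that a neutral pair would become a charge-separated ammonium and chloride pair. It expected nothing around that pair to ease the separation.

B: What would the nitrogen itself contribute?

A: The forecaster judged that two alkyl chains and a methyl group would make N4 a better nucleophile than ammonia. It thought the carboxymethyl arm would weaken the lone pair slightly.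

B: Would anything help the developing charges?

A: The forecaster argued that the large substrate should stabilise the growing dipole and that contact with the chloromethane should lower the energy. It thought the acid hydroxyl group might lean toward the departing chloride and that the carbonyl groups could add some electrostatic help.

B: What reference did it use for the height?

A: The forecaster reasoned from a small trialkylamine with chloromethane. It expected these contacts to bring the barrier below that reference, even allowing for the slightly poorer nitrogen.

B: And what geometry should the two changing bonds have at the transition state?

A: The forecaster expected N4-C3 to be clearly longer than a finished bond. It expected C3-Cl1 to be well stretched from its length in chloromethane.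

B: Now the calculation. What are its terms?

A: The origin of both energies and geometries is the neural network potential OrbMol v2. Numbers mean gas-phase electronic energy, measured from the separate molecules, save where noted.

B: How high is the step?

A: The computation gives a 27.6 kcal/mol barrier. The blind guess of 18.0 kcal/mol for the barrier was 9.6 kcal/mol too low. The barrier rests on one starting conformer.

B: What do the charges and bonds look like at the transition state?

A: Wiberg bond orders and charges are those of GFN2-xTB. The substrate has given up charge at the saddle point, and the chloromethane has taken up charge at the saddle point. The optimised structure has N4-C3-Cl1 at 177° in the transition structure. It carries an N4-C3 bond order of 0.47 at the saddle point and a C3-Cl1 bond order of 0.45.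

B: Take the new bond, N4-C3.

A: The two pictures show N4-C3 of length 1.50 Å at the path's end and N4-C3 measuring 1.88 Å at the transition state. The forecast of 2.00 Å for N4-C3 ended up 0.12 Å too long.

B: And the bond to chlorine?

A: For C3-Cl1 the computed structures give C3-Cl1 at 1.79 Å in the path's first minimum and C3-Cl1 measuring 2.38 Å in the transition structure. The forecast of 2.35 Å for C3-Cl1 turned out 0.03 Å too short. The potential was built to copy ωB97M-V in def2-TZVPD.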